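Both reactants, `O=[C:6]1[O:9][CH2:4][C@H:5]1OC(F)(F)F` and `O=[C:6]1[O:9][CH2:4][C@@H:5]1c1ncco1`, are four-membered lactones. Around the ring run the methylene carbon C4, the ring oxygen O9, the carbonyl carbon C6 and the methine carbon C5. The one varied position is the group on C5: a trifluoromethoxy group, attached through its oxygen, in one member, and an oxazol-2-yl ring, attached through a ring carbon, in the other. In the step, C5-C6 breaks and C4-O9 breaks, while C5-C4 rises to a double bond and O9-C6 rises to a double bond, so carbon dioxide departs and an alkene remains that carries the group on C5. The varied group thus stands directly on an atom that loses a bond, and it ends up on the new double bond.

From the structures, the forecaster reasoned that the electronic character of the group should show clearly in the barrier. A group able to spread density from C5 through a pi system should lower the transition state. The oxazol-2-yl ring should accept density from C5, and it should give a conjugated alkene. The trifluoromethoxy group was thought to act mainly as an inductive acceptor; the forecaster judged that its alkene would gain little conjugation. The forecaster concluded that the oxazol-2-yl member would have the lower barrier; it judged how wide the gap would be as well.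

Energies are given in electronic energy at ωB97M-V/def2-TZVP//B3LYP-D3(BJ)/def2-SVP in the gas phase, unless something else is named, and a barrier is counted from the reactant at its lowest located minimum. On the direction of the effect, the blind forecast that the oxazol-2-yl member would have the lower barrier holds: the barrier in electronic energy above the reactant at its lowest located minimum at ωB97M-V/def2-TZVP//B3LYP-D3(BJ)/def2-SVP in the gas phase for the oxazol-2-yl member, 40.8 kcal/mol, is lower than that for the trifluoromethoxy member, 47.6 kcal/mol. The blind forecast of 4.0 kcal/mol for the gap by which the oxazol-2-yl member would lie below the other, both barriers taken in electronic energy above the reactant at its lowest located minimum at ωB97M-V/def2-TZVP//B3LYP-D3(BJ)/def2-SVP in the gas phase, came out 2.8 kcal/mol too small. In the calculation, the barrier in electronic energy above the reactant at its lowest located minimum at ωB97M-V/def2-TZVP//B3LYP-D3(BJ)/def2-SVP in the gas phase of the oxazol-2-yl member lies 6.8 kcal/mol below that of the trifluoromethoxy member.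

What do the two transition states look like? Charges are IAO charges and bond orders are Wiberg bond orders in the IAO basis, at B3LYP-D3(BJ)/def2-SVP. The group stands on C5. The bond to ask about next is C5-C6, which joins the substituted carbon to the carbonyl carbon. C5-C6 at the transition state of the oxazol-2-yl member, 1.92 Å, is longer than that bond at the transition state of the trifluoromethoxy member, 1.86 Å. The other breaking bond, C4-O9, joins the methylene carbon to the ring oxygen. C4-O9 at the transition state of the trifluoromethoxy member, 2.04 Å, is longer than that bond at the transition state of the oxazol-2-yl member, 1.98 Å. At the transition state of the trifluoromethoxy member, C4-O9 is further along than C5-C6. For the position of the saddle point on the path, the transition state is central in both members.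

The reacting atoms can be compared as well. At the carbon bearing the group, the charge on C5 at the transition state of the trifluoromethoxy member, -0.07 e, is more positive than that at the transition state of the oxazol-2-yl member, -0.29 e. At the methylene end, the charge on C4 at the transition state of the oxazol-2-yl member, -0.03 e, is more positive than that at the transition state of the trifluoromethoxy member, -0.08 e. At the ring oxygen, the charge on O9 at the transition state of the oxazol-2-yl member, -0.44 e, is more positive than that at the transition state of the trifluoromethoxy member, -0.47 e. The carbonyl carbon C6 shows 0.59 e on C6 at the transition state of the trifluoromethoxy member, beside 0.61 e on C6 at the transition state of the oxazol-2-yl member.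

Past the saddle point the path leads to carbon dioxide and the alkene that carries the group, and here the reaction energy in electronic energy between the separate, relaxed molecules of the two sides at ωB97M-V/def2-TZVP//B3LYP-D3(BJ)/def2-SVP in the gas phase for the trifluoromethoxy member, -16.4 kcal/mol, is lower than that for the oxazol-2-yl member, -14.0 kcal/mol. A second pair of barriers belongs to the geometries themselves, and the barrier in electronic energy above the reactant at its lowest located minimum at B3LYP-D3(BJ)/def2-SVP in the gas phase for the oxazol-2-yl member, 36.9 kcal/mol, is lower than that for the trifluoromethoxy member, 43.1 kcal/mol.

Does the C4-O9 distance at the transition state go along with the barrier in this pair?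

In this pair the lower barrier in electronic energy above the reactant at its lowest located minimum at ωB97M-V/def2-TZVP//B3LYP-D3(BJ)/def2-SVP in the gas phase goes with the shorter C4-O9 distance at the transition state.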